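I begin with the drawing: `COC(=O)[C:4](S(C)(=O)=O)=[N+:1]=[N-:6].c1cc([C:3]#[CH:8])ccn1>>COC(=O)[C@@:4]1(S(C)(=O)=O)[N:1]=[N:6][CH:8]=[C:3]1c1ccncc1`. C4 carries an ester group and a methylsulfonyl group, and it is double-bonded to N1. N6 is the end nitrogen of the diazo group. C3 carries the pyridine ring. C8 is the terminal alkyne carbon, with one hydrogen.

The step drawn here, read from left to right, is a 1,3-dipolar cycloaddition of a diazo compound to an alkyne.

I commit to the bonds. Two bonds form: C4-C3 and N6-C8. C4-N1 drops to a single bond. C3-C8, a triple bond, ends as a double bond. C4, N1, N6, C8 and C3 make a ring of five atoms in the product.

Now the forecaster's line. The forecaster reasoned that the ester and sulfonyl groups would pull electron density from the dipole. It reasoned that the pyridine ring would be mildly electron-withdrawing too. It concluded that neither partner would be strongly electron-rich and that the orbital match would be only moderate. It expected a barrier above that of a simple diazoester with an electron-poor alkyne, but one that should not be prohibitive. The forecaster reasoned that turning pi bonds into two new sigma bonds should be strongly downhill. It expected the new ring and the quaternary centre to temper this somewhat.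

Before any number I fix the convention: energies are given in electronic energy at ωB97M-V/def2-TZVP//B3LYP-D3(BJ)/def2-SVP in the gas phase, unless something else is named, and a barrier is counted from the separated molecules. How high is the climb? The calculation finds a barrier in electronic energy above the separated molecules at ωB97M-V/def2-TZVP//B3LYP-D3(BJ)/def2-SVP in the gas phase that comes to 21.3 kcal/mol. Concerning that climb, the blind forecast of 17.0 kcal/mol for the barrier in electronic energy above the separated molecules at ωB97M-V/def2-TZVP//B3LYP-D3(BJ)/def2-SVP in the gas phase came out 4.3 kcal/mol too low.

I go on through the kinds of energy. Zero-point energy comes in, and I write down a barrier in electronic energy with zero-point energy above the separated molecules at ωB97M-V/def2-TZVP//B3LYP-D3(BJ)/def2-SVP in the gas phase that comes to 21.8 kcal/mol. Enthalpy is next, with a barrier in enthalpy above the separated molecules at ωB97M-V/def2-TZVP//B3LYP-D3(BJ)/def2-SVP in the gas phase that comes to 21.5 kcal/mol. Free energy follows, and the step shows a barrier in free energy (harmonic, 1 atm) above the separated molecules at ωB97M-V/def2-TZVP//B3LYP-D3(BJ)/def2-SVP in the gas phase that comes to 34.6 kcal/mol.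

The treatment of low modes after Grimme gives each vibration an entropy between that of a harmonic oscillator and that of a free rotor, and the softer the vibration, the closer to the rotor, while zero-point energy and enthalpy stay harmonic. With that treatment I note a barrier in free energy (low modes after Grimme, 1 atm) above the separated molecules at ωB97M-V/def2-TZVP//B3LYP-D3(BJ)/def2-SVP in the gas phase that comes to 35.9 kcal/mol.

The standard state is my last switch. The step then has a barrier in free energy (harmonic, 1 M) above the separated molecules at ωB97M-V/def2-TZVP//B3LYP-D3(BJ)/def2-SVP in the gas phase that comes to 32.7 kcal/mol. With the soft vibrations treated as above, I write a barrier in free energy (low modes after Grimme, 1 M) above the separated molecules at ωB97M-V/def2-TZVP//B3LYP-D3(BJ)/def2-SVP in the gas phase that comes to 34.0 kcal/mol.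

Next I keep the geometries and change the method. With the saddle point and the minima on both sides kept as optimised at B3LYP-D3(BJ)/def2-SVP, the barrier in electronic energy above the separated molecules in the gas phase comes to 13.2 kcal/mol at B3LYP-D3(BJ)/def2-SVP, 18.5 kcal/mol at PBE0-D3(BJ)/def2-TZVP, 24.4 kcal/mol at ωB97X-D/def2-TZVP and 21.3 kcal/mol at ωB97M-V/def2-TZVP. I take the shifts one at a time. Set against B3LYP-D3(BJ)/def2-SVP, PBE0-D3(BJ)/def2-TZVP//B3LYP-D3(BJ)/def2-SVP raises the barrier, counted from the separated molecules, by 5.3 kcal/mol, both in electronic energy in the gas phase. Set against B3LYP-D3(BJ)/def2-SVP, ωB97X-D/def2-TZVP//B3LYP-D3(BJ)/def2-SVP raises the barrier, counted from the separated molecules, by 11.3 kcal/mol, both in electronic energy in the gas phase.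

One more change remains. First, going from the gas phase to a conductor-like polarizable continuum model of acetonitrile at B3LYP-D3(BJ)/def2-SVP, in electronic energy, raises the barrier, counted from the separated molecules, by 2.4 kcal/mol. Second, going from the gas phase to the SMD (solvation model based on density) continuum model of acetonitrile at B3LYP-D3(BJ)/def2-SVP, in electronic energy, raises the barrier, counted from the separated molecules, by 1.5 kcal/mol. Third, going from the gas phase to a conductor-like polarizable continuum model of toluene at B3LYP-D3(BJ)/def2-SVP, in electronic energy, raises the barrier, counted from the separated molecules, by 1.4 kcal/mol. Fourth, going from the gas phase to the SMD (solvation model based on density) continuum model of toluene at B3LYP-D3(BJ)/def2-SVP, in electronic energy, raises the barrier, counted from the separated molecules, by 1.3 kcal/mol.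

Where does the step lead? The path has a reaction energy in electronic energy between the minima at the two ends of the path at ωB97M-V/def2-TZVP//B3LYP-D3(BJ)/def2-SVP in the gas phase that comes to -37.1 kcal/mol. It also has a reaction energy in electronic energy between the minima at the two ends of the path at B3LYP-D3(BJ)/def2-SVP in the gas phase that comes to -38.2 kcal/mol. I note a reaction energy in electronic energy between the separate, relaxed molecules of the two sides at ωB97M-V/def2-TZVP//B3LYP-D3(BJ)/def2-SVP in the gas phase that comes to -46.9 kcal/mol. The blind forecast of -42.0 kcal/mol for the reaction energy in electronic energy between the separate, relaxed molecules of the two sides at ωB97M-V/def2-TZVP//B3LYP-D3(BJ)/def2-SVP in the gas phase came out 4.9 kcal/mol too high.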